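Begin with the groups as drawn in `CC/[CH:4]=[N+:7](/C)[O-:2].CC/[CH:8]=[CH:5]/C>>CC[C@@H:4]1[N:7](C)[O:2][C@@H:8](CC)[C@@H:5]1C`. C4 carries an ethyl group and a hydrogen and is double-bonded to N7. N7 carries a methyl group and O2, with a positive formal charge on N7 and a negative one on O2. In the other molecule, C8 carries an ethyl group, C5 carries a methyl group, and a double bond joins the two.

As drawn, from left to right, this step is a 1,3-dipolar cycloaddition of a nitrone to an alkene.

Two bonds form, C4-C5 and O2-C8. C4-N7 and C5-C8 each drop to a single bond. In the drawn product, C4, C5, C8, O2 and N7 make up a ring of five atoms.

The saddle point has its reacting atoms in a ring of five atoms, and its shape is exo, with the methyl group as the reference. It and the minima on both sides were optimised at B3LYP-D3(BJ)/def2-SVP, and every other level here is a single point on those geometries.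

What has to be known before a barrier for this step can be quoted? Its level, to begin with. How far apart do the levels put this one saddle point, and how high is the barrier at each? One convention is needed now: unless the sentence names something else, read every energy as electronic energy at B3LYP-D3(BJ)/def2-SVP in the gas phase and every barrier as measured from the separated molecules.

Take the differences from the geometry's own level, one at a time. In the calculation, going from B3LYP-D3(BJ)/def2-SVP to B3LYP/6-31G(d)//B3LYP-D3(BJ)/def2-SVP, in electronic energy in the gas phase, raises the barrier, counted from the separated molecules, by 9.5 kcal/mol.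

Two of the levels share one basis set. For the one of them, going from B3LYP-D3(BJ)/def2-SVP to M06-2X/6-311+G(d,p)//B3LYP-D3(BJ)/def2-SVP, in electronic energy in the gas phase, raises the barrier, counted from the separated molecules, by 4.5 kcal/mol. For its partner, going from B3LYP-D3(BJ)/def2-SVP to ωB97X-D/6-311+G(d,p)//B3LYP-D3(BJ)/def2-SVP, in electronic energy in the gas phase, raises the barrier, counted from the separated molecules, by 5.5 kcal/mol.

The remaining two levels share another basis set. Here going from B3LYP-D3(BJ)/def2-SVP to PBE0-D3(BJ)/def2-TZVP//B3LYP-D3(BJ)/def2-SVP, in electronic energy in the gas phase, raises the barrier, counted from the separated molecules, by 4.2 kcal/mol. The last level closes the series: going from B3LYP-D3(BJ)/def2-SVP to ωB97M-V/def2-TZVP//B3LYP-D3(BJ)/def2-SVP, in electronic energy in the gas phase, raises the barrier, counted from the separated molecules, by 5.8 kcal/mol.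

Those are differences. What are the barriers themselves, in the same sequence? The geometry's own level comes with a barrier of 13.4 kcal/mol in electronic energy above the separated molecules at B3LYP-D3(BJ)/def2-SVP in the gas phase. Next stands a barrier of 22.9 kcal/mol in electronic energy above the separated molecules at B3LYP/6-31G(d)//B3LYP-D3(BJ)/def2-SVP in the gas phase. The pair with the shared basis set begins with a barrier of 17.9 kcal/mol in electronic energy above the separated molecules at M06-2X/6-311+G(d,p)//B3LYP-D3(BJ)/def2-SVP in the gas phase. Its partner has a barrier of 18.9 kcal/mol in electronic energy above the separated molecules at ωB97X-D/6-311+G(d,p)//B3LYP-D3(BJ)/def2-SVP in the gas phase. The remaining pair begins with a barrier of 17.6 kcal/mol in electronic energy above the separated molecules at PBE0-D3(BJ)/def2-TZVP//B3LYP-D3(BJ)/def2-SVP in the gas phase. The series ends with a barrier of 19.2 kcal/mol in electronic energy above the separated molecules at ωB97M-V/def2-TZVP//B3LYP-D3(BJ)/def2-SVP in the gas phase.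

A sceptic still wants the other end of the path: what separates the two sides of the step at each level? The geometry's own level has a reaction energy that comes to -28.7 kcal/mol in electronic energy between the separate, relaxed molecules of the two sides at B3LYP-D3(BJ)/def2-SVP in the gas phase. Next in the sequence comes a reaction energy that comes to -21.1 kcal/mol in electronic energy between the separate, relaxed molecules of the two sides at B3LYP/6-31G(d)//B3LYP-D3(BJ)/def2-SVP in the gas phase. The shared basis set brings a reaction energy that comes to -32.6 kcal/mol in electronic energy between the separate, relaxed molecules of the two sides at M06-2X/6-311+G(d,p)//B3LYP-D3(BJ)/def2-SVP in the gas phase. Its second level has a reaction energy that comes to -30.6 kcal/mol in electronic energy between the separate, relaxed molecules of the two sides at ωB97X-D/6-311+G(d,p)//B3LYP-D3(BJ)/def2-SVP in the gas phase. The remaining pair opens with a reaction energy that comes to -29.6 kcal/mol in electronic energy between the separate, relaxed molecules of the two sides at PBE0-D3(BJ)/def2-TZVP//B3LYP-D3(BJ)/def2-SVP in the gas phase. The calculation closes with a reaction energy that comes to -32.2 kcal/mol in electronic energy between the separate, relaxed molecules of the two sides at ωB97M-V/def2-TZVP//B3LYP-D3(BJ)/def2-SVP in the gas phase.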